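In `c1ccc([C:5]#[N+:4][N-:8][C:7](c2cccnc2)=[CH2:1])cc1>>c1ccc([C:5]2=[N:4][N:8]=[C:7](c3cccnc3)[CH2:1]2)cc1`, the bond that has to be made is C5-C1, and the bonds that have to change their order are C5-N4, C7-C1 and N8-C7.

The step drawn here, read from left to right, is a 1,5-electrocyclisation of an N-vinyl nitrile imine.

What becomes of each of these bonds? C5-C1 forms between the two ends of the chain. C5-N4 drops from a triple to a double bond. C7-C1 drops to a single bond. N8-C7 rises to a double bond. The bond between the two nitrogens is drawn single on both sides of the arrow.

What is the reactant, then? It is an open chain of five reacting atoms, in the order C5, N4, N8, C7, C1. As drawn, C5 is triply bonded to N4, and C7 is doubly bonded to C1. N4 carries a formal positive charge and N8 a formal negative charge, so the molecule is neutral overall.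

What sits at these atoms beyond the chain? C5 bears a phenyl group. C7 bears a pyridine ring, joined through the ring carbon that stands two bonds from the ring nitrogen. C1 is a methylene end with two hydrogens. N4 and N8 bear no substituent at all.

And what is new in the product? The chain has closed to a five-membered ring of three carbons and two nitrogens, with two double bonds and no formal charges. C1 is now a ring methylene between C5 and C7, while the phenyl group stays on C5 and the pyridine ring on C7.

Geometries from B3LYP-D3(BJ)/def2-SVP; on them electronic energies in the gas phase, barriers from the reactant at its lowest located minimum. The barrier of this step: 16.0 kcal/mol at B3LYP-D3(BJ)/def2-SVP; 12.8 kcal/mol at ωB97M-V/def2-TZVP; the move, -3.2 kcal/mol. For that change the class's median is -3.4 kcal/mol over 100 steps computed alike; eight of ten lie between -4.6 kcal/mol and -2.9 kcal/mol; this step lies inside that span. The barrier at B3LYP-D3(BJ)/def2-SVP with the class's median added came within 1.2 kcal/mol of the barrier at ωB97M-V/def2-TZVP in eight of ten or more of these steps: allow for as much on a next step of the class. For this step too the sum came within the allowance: 12.6 kcal/mol, 0.2 kcal/mol from its barrier at ωB97M-V/def2-TZVP; without the median added the miss is 3.2 kcal/mol; this step is itself among the 100 steps counted.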